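Look at the reaction as drawn, everyone: `C(C=C)OC(=O)Nc1[c:3]([O-:4])nc(c2cc(c(cc21)OC)OC)C.[CH3:6][Br:7]>>[O:4]([c:3]1nc(C)c2cc(c(cc2c1NC(=O)OCC=C)OC)OC)[CH3:6].[Br-:7]`. What sits on and next to the reacting atoms? You see O4 carrying the formal negative charge, bonded to the ring carbon C3. C3 has the ring nitrogen on one side. On its other side stands the ring carbon that bears the nitrogen of the allyl carbamate group. In the other partner, C6 is a methyl carbon: three hydrogens and Br7, nothing else.

The change drawn is a displacement of halide from an alkyl halide by an aryloxide.

Which bonds have to change? You can read that from the two sides of the arrow: O4-C6 forms and C6-Br7 breaks, in the same step, and Br7 ends up as bromide. That leaves you with several open questions. How long are these two bonds at the transition state? What are their bond orders there? What happens at C3-O4, the bond next to the new one? Which partner gives up electrons? And what is the barrier?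

Take the lengths. The transition state has lengths of 2.01 Å for O4-C6 and 2.38 Å for C6-Br7 in the transition structure. Now put the pictures on either side next to it. The calculation yields C6-Br7 of length 1.97 Å at the reactant end, and it has O4-C6 measuring 1.45 Å at the end of the path.

What do the bonds look like in terms of bond order? A word on terms here: GFN2-xTB provided the Wiberg bond orders and the charges. The computed saddle point has a bond order of 0.33 for O4-C6 at the transition state and a bond order of 0.57 for C6-Br7. Now C3-O4, which is drawn as a single bond on both sides. What is its computed value? You find a bond order of 1.34 for C3-O4.

Which partner gives electrons? The substrate has given up charge at the transition state, and the bromomethane has taken up charge at the transition state.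

Now for the height of the barrier, and a note on the energies: barriers count from the two partners' complex, in gas-phase free energy (Grimme's treatment of low modes, 1 atm and 298 K), except where stated. The neural network potential OrbMol v2 produced both geometries and energies. For this step the computation finds a 14.0 kcal/mol barrier. The path started from one initial conformer. The potential was built to copy ωB97M-V in def2-TZVPD.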